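What happens, bond by bond, when these two molecules react: `[O-][N+:3]([O-])=[C:2]1CCCC1.FC(F)C[CH:7]=[O:1]>>O=[N+:3]([O-])[C:2]1([C@H:7](CC(F)F)[O-:1])CCCC1`?

Start with the bonds. C2-C7 forms, and nothing breaks as drawn. C2-N3 drops to a single bond, one N3-O bond rises to a double bond, and C7-O1 drops to a single bond, which leaves a negative formal charge on O1. The step drawn here, read from left to right, is an addition of a nitronate to an aldehyde, the carbon-carbon step of the Henry reaction. Partner A is `[O-][N+:3]([O-])=[C:2]1CCCC1`, which bears C2 and N3, and partner B is `[O:1]=[CH:7]CC(F)F`, which bears O1 and C7.

Now look at what sits on the reacting atoms. Partner A has a ring of five carbon atoms. C2 is a member of that ring and is double-bonded to N3, and N3 carries a positive formal charge and two oxygen atoms with a negative formal charge each. In partner B, C7 carries O1, a hydrogen and a methylene group, and the methylene group is joined to a carbon bearing two fluorine atoms.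

That leaves several open questions. Which partner hands electrons to the other? How far has the new bond come at the transition state? What does it cost to bend each partner into shape? How high is the step, and where does it end?

Take the electrons to begin with. Charges are IAO charges and bond orders are Wiberg bond orders in the IAO basis, at B3LYP-D3(BJ)/ma-def2-SVP (with p functions on hydrogen). Partner A has given up 0.50 e of charge at the transition state, and partner B has taken up 0.50 e of charge at the transition state. Which pair of frontier orbitals lies closer? For these two partners, the gap from the HOMO of partner B to the LUMO of partner A at B3LYP-D3(BJ)/ma-def2-SVP (with p functions on hydrogen), 8.1 eV, is larger than the gap from the HOMO of partner A to the LUMO of partner B at B3LYP-D3(BJ)/ma-def2-SVP (with p functions on hydrogen), 3.4 eV. What does the carbon under attack show? The calculation has C7 with a charge of 0.29 e at the reactant end of the path and C7 with a charge of 0.20 e at the transition state.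

Next, the geometry of the new bond. The optimised saddle point has C2-C7 at 1.96 Å, and the path ends with C2-C7 at 1.65 Å at the product end of the path. How do three of the changing bonds stand at that point? The structure carries a C2-C7 bond order of 0.50 at the transition state, a C2-N3 bond order of 1.12 and a C7-O1 bond order of 1.43. C2-C7 has made 61% of its change in bond order. Along the whole path, the path runs in one stage, and the transition state is late.

Now for the energies, beginning with the cost of bending. Unless something else is named, an energy here is an electronic energy at B3LYP-D3(BJ)/def2-TZVP on geometries from B3LYP-D3(BJ)/ma-def2-SVP (with p functions on hydrogen) in a conductor-like polarizable continuum model of dimethyl sulfoxide and a barrier is counted from the complex of the two partners; the geometries were optimised in that medium too. The electronic distortion energy of partner A at B3LYP-D3(BJ)/ma-def2-SVP (with p functions on hydrogen) in a conductor-like polarizable continuum model of dimethyl sulfoxide, 11.0 kcal/mol, is smaller than that of partner B, 17.4 kcal/mol. Against that cost stands an electronic interaction energy of -27.6 kcal/mol between the two distorted partners at the transition state at B3LYP-D3(BJ)/ma-def2-SVP (with p functions on hydrogen) in a conductor-like polarizable continuum model of dimethyl sulfoxide.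

How high, then, is the step? The calculation gives a barrier of 8.5 kcal/mol in electronic energy above the complex of the two partners at B3LYP-D3(BJ)/def2-TZVP//B3LYP-D3(BJ)/ma-def2-SVP (with p functions on hydrogen) in a conductor-like polarizable continuum model of dimethyl sulfoxide.

And where does the step end? The path closes with a 6.9 kcal/mol reaction energy in electronic energy between the minima at the two ends of the path at B3LYP-D3(BJ)/def2-TZVP//B3LYP-D3(BJ)/ma-def2-SVP (with p functions on hydrogen) in a conductor-like polarizable continuum model of dimethyl sulfoxide.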